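`C[C:5](/[CH:2]=[C:7](/c1ccncc1)[CH:8]=[CH2:6])=[C:3]=O`

You have a methyl group on C5 and a pyridine ring on C7, and these are the only two carbon substituents on the chain in this reaction: `C[C:5](/[CH:2]=[C:7](/c1ccncc1)[CH:8]=[CH2:6])=[C:3]=O>>C[C:5]1=[CH:2][C:7](c2ccncc2)=[CH:8][CH2:6][C:3]1=O`. The step drawn here, read from left to right, is a six-electron ring closure of a dienylketene to a cyclohexa-2,4-dienone.

What is the molecule on the left? It is an open chain of six carbons, running C3, C5, C2, C7, C8, C6. C3 is the ketene carbon that bears the oxygen, and it stands doubly bonded to C5, the ketene carbon that bears the methyl group. A single bond joins C5 to C2, which bears one hydrogen and stands doubly bonded to C7. C7 bears the pyridine ring, attached through the ring carbon opposite the ring nitrogen, and a single bond joins it to C8. C8 bears one hydrogen and stands doubly bonded to C6, the methylene end of the chain.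

Which atoms meet? The two ends of the chain do, C3 and C6. The new bond C3-C6 forms, and no bond breaks. All the other changes are changes of bond order. C3-C5, C2-C7 and C8-C6 each drop to a single bond. C5-C2 and C7-C8 each rise to a double bond. The carbon-oxygen bond is a double bond on both sides, and neither the pyridine ring nor the methyl group has a bond among the changes.

What is new in the product? It has a six-membered carbon ring, closed by C3-C6. C3 is now a ring ketone carbon, and C6 is a ring methylene carbon with its two hydrogens.

Both barriers are electronic energies in the gas phase, counted from the minimum at the reactant end of the path, on geometries from B3LYP-D3(BJ)/def2-SVP. This step's barrier reads 6.3 kcal/mol at B3LYP-D3(BJ)/def2-SVP and 9.9 kcal/mol at ωB97M-V/def2-TZVP, a move by +3.6 kcal/mol. Among the 56 steps of its class computed alike the median move is +3.7 kcal/mol; between +3.3 kcal/mol and +3.9 kcal/mol lie eight of ten: this step lies inside that span. Add the class's median to a barrier at B3LYP-D3(BJ)/def2-SVP: in eight of ten or more of these steps the sum lay within 0.4 kcal/mol of the barrier at ωB97M-V/def2-TZVP; on a next step of the class allow for as much. For this step the sum is 10.0 kcal/mol and the barrier at ωB97M-V/def2-TZVP 9.9 kcal/mol: 0.1 kcal/mol apart, within the allowance; with nothing added the two barriers lie 3.6 kcal/mol apart; this step is one of the 56 steps counted.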